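You ask which bonds change in this step, and how a barrier quoted for it is to be read.

Start with the drawing, `C=[CH:9][NH:4]/[CH:6]=[N:5]/C>>[H]/[N:4]=[CH:6]/[N:5](C)[CH:9]=C`: N4 carries a vinyl group through C9 and also one hydrogen, while N5 carries a methyl group. The steps of one class all share one pattern of changing bonds between the same elements; in this step a carbon-nitrogen bond forms, a carbon-nitrogen bond breaks, a carbon-nitrogen single bond becomes a double bond and a carbon-nitrogen double bond becomes a single bond; the members are steps that start from one molecule, taken from a public data set and computed anew. Membership goes by the changing bonds and by which of them share an atom, not by what else the molecule bears; the largest member has 9 non-hydrogen atoms.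

The reactant is an amidine: C6 bears one hydrogen and stands between the two nitrogens, joined to N4 by a single bond and to N5 by a double bond. C9, the inner carbon of the vinyl group, bears one hydrogen and is joined by a double bond to a methylene end. N5 bears no hydrogen; its neighbours are C6 and the methyl carbon. N4-C9 breaks, and C9-N5 forms. N4-C6 rises to a double bond, and C6-N5 drops to a single bond. At the saddle point N4, C6, N5 and C9 form a ring of four atoms. What is new in the product is this: N5 now bears three carbons, namely C6, C9 and the methyl carbon, and N4 bears only C6 and its one hydrogen, as a terminal imine nitrogen.

The two barriers are taken from the minimum at the reactant end of the path; one level serves throughout, B3LYP-D3(BJ)/def2-SVP, for geometries and harmonic frequencies too; free energies are for an ideal gas at 1 atm, 298.15 K; in this class one molecule passes through the saddle point. Three terms lead from the electronic barrier to the free energy of activation: zero-point energy, thermal enthalpy, and minus the temperature times the entropy, each as a change. -2.5 kcal/mol: that is the correction of this step, whose barrier is 63.3 kcal/mol in electronic energy and 60.8 kcal/mol in free energy. In the 76 steps counted for this class the median correction is -1.8 kcal/mol, four in five from -3.2 kcal/mol to -0.7 kcal/mol; this step's correction lies inside that range. To estimate a further step of this class, take 1.8 kcal/mol off its electronic barrier and expect to be within 1.4 kcal/mol, as for at least four in five counted steps. Here: 61.5 kcal/mol with the median correction, 60.8 kcal/mol by the calculation: 0.7 kcal/mol apart, inside the margin.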